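`CC(C)[C:3]#[N+:1][C-:8](C)[CH:2]=[C:7](C)[CH3:5]>>CC(C)/[CH:3]=[N:1]/[C:8](C)=[CH:2]\[C:7](C)=[CH2:5]`

`C[C:7]([CH3:5])=[CH:2][C-:8](C)[N+:1]#[C:3]c1c(F)c(F)c(F)c(F)c1F>>C[C:7](=[CH2:5])/[CH:2]=[C:8](C)\[N:1]=[CH:3]\c1c(F)c(F)c(F)c(F)c1F`

One class holds both reactions shown: taken from left to right as drawn, either one is a [1,6] shift of hydrogen from a methyl group, cis to the dipole on the far carbon of the vinyl group, to the nitrile carbon of a C-vinyl nitrile ylide, giving a 2-azatriene.

Same in both reactions: a chain of six atoms, C3, N1, C8, C2, C7 and C5, with a methyl group on C8 and another on C7. On the left-hand side of the isopropyl member and of the pentafluorophenyl member stands a nitrile ylide: N1 carries the positive formal charge, C8 the negative one, and C5 is a methyl carbon holding H5. On the right-hand side of each stands the azatriene, with no formal charges.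

The bond changes are the same for both members. H5-C3 is the new bond, and H5-C5 is lost. C5-C7 rises to a double bond, which leaves a methylene end at C5. C2-C8 rises to a double bond. C7-C2 drops to a single bond. The carbon-nitrogen triple bond of the left-hand side stands as a double bond on the right-hand side.

The one group that is changed is the group on C3: an isopropyl group in the isopropyl member, a pentafluorophenyl group in the pentafluorophenyl member. On both sides it is bonded directly to C3, an atom whose bonds change, and on the right-hand side it shares C3 with the former H5. C5 lies at the other end of the chain from that group.

Right-hand side less left-hand side, taken between the reactant and the product, each at its lowest located minimum: that is either member's reaction energy; lower means further towards the negative; at 1.0 kcal/mol or less apart, two reaction energies are too close to call; structures are not part of the comparison: reactants and products are those of B3LYP-D3(BJ)/def2-SVP, and so are the harmonic frequencies; neither the level nor the medium changes: each number is a reaction energy at B3LYP-D3(BJ)/def2-SVP in the gas phase; in the zero-point-corrected energy each molecule's electronic energy is raised by the zero-point energy of its harmonic vibrations.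

The reaction energies in electronic energy are -22.6 kcal/mol (the isopropyl member) and -23.9 kcal/mol (the pentafluorophenyl member); the two differ by 1.3 kcal/mol, with the pentafluorophenyl member the lower.

In the zero-point-corrected energy the isopropyl member shows a reaction energy of -21.3 kcal/mol, the pentafluorophenyl member one of -22.4 kcal/mol: the pentafluorophenyl member is lower in reaction energy by 1.1 kcal/mol.

Subtracting the isopropyl member's reaction energy from the pentafluorophenyl member's gives the energy of a formal exchange: the pentafluorophenyl member's reaction forwards, the isopropyl member's backwards.

As the kind of energy changes, the isopropyl member's reaction energy shifts by +1.3 kcal/mol, the pentafluorophenyl member's by +1.5 kcal/mol; the difference reads -1.3 kcal/mol in electronic energy and -1.1 kcal/mol in the zero-point-corrected energy and so changes by 0.2 kcal/mol.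

The count for this class covers 123 pairs built from 113 reactions: 0.2 kcal/mol is the median size of a difference's change, 1.0 kcal/mol that of a reaction energy's shift; in eight pairs out of ten the change is 0.3 kcal/mol or less; a lower member can be named in electronic energy in 88 pairs: in the zero-point-corrected energy the same member is lower in 85, the other in none, and the call is too close in 3; this pair was itself counted for the class.

Given a further pair from this class, take the difference as it stands in electronic energy and use that value in the zero-point-corrected energy: eight pairs out of ten stay within 0.3 kcal/mol; the ranking is kept in 85 of 88 ranked pairs; single reaction energies are shifted at least twice as much, 1.0 kcal/mol against 0.2 kcal/mol in the median; the 0.3 kcal/mol reflects how the differences scatter, not how accurate the harmonic treatment is.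

In this pair the difference changes by 0.2 kcal/mol, within the rule's 0.3 kcal/mol; in electronic energy as in the zero-point-corrected energy, the lower reaction energy belongs to the pentafluorophenyl member.

How often such an estimate holds was counted on some computed cases of the class; for further cases it may hold less often.

With the geometries unchanged, a better level, ωB97M-V/def2-TZVP, gives electronic reaction energies of -26.0 kcal/mol for the isopropyl member and -25.0 kcal/mol for the pentafluorophenyl member. By those values the two reaction energies are too close to rank. With zero-point energy, by the same corrections as above, they become -24.7 kcal/mol for the isopropyl member and -23.5 kcal/mol for the pentafluorophenyl member, so there the isopropyl member has the lower reaction energy, the reverse of the order found above.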